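Groups at the reacting atoms first, in `C=[C:9]=[CH2:4].N[NH:7][CH2:5]O>>C=[CH:9][CH3:4].N/[N:7]=[CH:5]\O`: C5 carries a hydroxyl group and N7 an amino group, while C9 and C4 carry only carbon and hydrogen.

A class here gathers steps in which the same bonds change; in this step two carbon-hydrogen bonds form, a carbon-hydrogen bond breaks, a hydrogen-nitrogen bond breaks, a carbon-nitrogen single bond becomes a double bond and a carbon-carbon double bond becomes a single bond; its fellow members are steps that start from two molecules, from a public data set, recomputed here.

Membership goes by the changing bonds and by which of them share an atom, not by what else the molecules bear; the largest member has 10 non-hydrogen atoms.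

One molecule is allene: C9 is the central carbon, with no hydrogen on it, double-bonded to C4 on one side and to an unlabelled methylene end on the other. The other is a hydrazine with a hydroxymethyl group on one nitrogen: N7 holds H7 and the amino group, and C5 holds H5, a second hydrogen and the hydroxyl group. Two hydrogens cross between the molecules. H5 leaves C5 for C9, so H5-C5 breaks and C9-H5 forms. H7 leaves N7 for C4, so H7-N7 breaks and C4-H7 forms. C5-N7 rises to a double bond and C4-C9 drops to a single bond. At the saddle point the reacting atoms form a ring of six atoms. The products are propene, in which C9 now bears the former H5 and C4 is a methyl carbon holding the former H7, and a molecule with a new carbon-nitrogen double bond, whose carbon C5 now bears a single hydrogen.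

Barriers from the separated molecules, in electronic energy, in the gas phase, on geometries optimised at B3LYP-D3(BJ)/def2-SVP.

At B3LYP/def2-SVP this step's barrier is 42.5 kcal/mol, at B3LYP-D3(BJ)/def2-SVP 37.7 kcal/mol: a move by -4.8 kcal/mol.

Over 62 steps of the class, computed alike, that change has a median of -5.6 kcal/mol; its middle eight tenths run from -6.9 kcal/mol to -4.6 kcal/mol: this step lies inside that span.

The barrier at B3LYP-D3(BJ)/def2-SVP of a next step computed alike is estimated by its barrier at B3LYP/def2-SVP with the class's median added, give or take 1.3 kcal/mol: the sum lay that near in eight of ten or more of the steps counted.

Taken as it is, this step's barrier at B3LYP/def2-SVP misses the one at B3LYP-D3(BJ)/def2-SVP by 4.8 kcal/mol; adding the median gives 36.9 kcal/mol and leaves 0.8 kcal/mol: within the allowance.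

This step is one of the 62 steps counted. This step's barrier is better taken from ωB97M-V/def2-TZVP, which on the same geometries gives 49.5 kcal/mol.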